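`CCC(=O)CC[C:1](C)([CH3:2])[Se@@:8](C)=[O:4]>>CCC(=O)CC[C:1](C)=[CH2:2].C[Se:8][OH:4]`

`C[Se@@:8](=[O:4])[C:1](C)(CCc1ccco1)[CH3:2]>>C[Se:8][OH:4].C[C:1](CCc1ccco1)=[CH2:2]`

Taken from left to right as drawn, the one reaction is a selenoxide syn elimination and so is the other.

The propanoyl member and the 2-furyl member share one reacting core: C1 is a saturated carbon bonded to Se8, to the methyl carbon C2, to another methyl group and to a two-carbon chain, and Se8 carries a methyl group and O4. The left-hand side of each reaction is a single selenoxide molecule, with H2 on C2. The right-hand side of each holds two separate molecules. One is an alkene with C1 and C2 as its doubly bonded carbons; the other is a small selenium compound in which Se8 is joined to O4 and O4 bears the former H2. H2-O4 is the new bond, C2-C1 rises to a double bond, and Se8-O4 drops to a single bond. H2-C2 breaks, and C1-Se8 is lost.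

The one group that is changed stands at the end of the chain on C1: a propanoyl group in the propanoyl member, a 2-furyl group in the 2-furyl member. On the left-hand side two methylene carbons separate this group from C1, and it stands on none of the atoms whose bonds change and next to none of them. On the right-hand side it belongs to the alkene, with the same two methylene carbons between it and C1.

The reaction energies compared are electronic ones, from the single level B3LYP-D3(BJ)/def2-SVP; which member has the lower, that is the more negative, reaction energy is said only for differences above 1.0 kcal/mol; in the solvent model no structure is relaxed again: reactants and products stand as optimised in the gas phase; one definition serves both members: right-hand side less left-hand side, taken between the separate, relaxed molecules of the two sides.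

In the gas phase the reaction energy of the propanoyl member is 7.5 kcal/mol and that of the 2-furyl member 4.3 kcal/mol; the difference comes to 3.2 kcal/mol, and the lower value belongs to the 2-furyl member.

For the reaction energy in a conductor-like polarizable continuum model of toluene the calculation returns 7.2 kcal/mol for the propanoyl member and 4.8 kcal/mol for the 2-furyl member, so that the 2-furyl member lies 2.4 kcal/mol lower.

Run the 2-furyl member's reaction forwards and the propanoyl member's backwards, on paper: the energy of that exchange is the 2-furyl member's reaction energy less the propanoyl member's.

From the gas phase to the conductor-like model of toluene, -0.3 kcal/mol is the shift of the propanoyl member's reaction energy and +0.5 kcal/mol that of the 2-furyl member's: the difference goes from -3.2 kcal/mol to -2.4 kcal/mol, a change of 0.8 kcal/mol.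

Within the class (56 counted pairs from 61 reactions), signs aside, the median is 0.4 kcal/mol for a reaction energy's shift and 0.5 kcal/mol for a difference's change, and 0.9 kcal/mol bounds the change in eight pairs out of ten; for the 41 pairs that can be ranked in the gas phase, the ranking in the conductor-like model of toluene is the same in 39, reversed in none and too close to call in 2; this pair is part of that count.

Given a further pair from this class, no correction is applied: the difference in the gas phase is taken over in the conductor-like model of toluene, and eight times out of ten that misses by 0.9 kcal/mol or less; the ranking is kept in 39 of 41 ranked pairs; single reaction energies are shifted no more than differences in this class: 0.4 kcal/mol against 0.5 kcal/mol in the median; what is measured is the change of medium, not the error of the continuum model.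

This pair's own difference changes by 0.8 kcal/mol between the two settings, within the rule's 0.9 kcal/mol; in the gas phase as in the conductor-like model of toluene, the lower reaction energy belongs to the 2-furyl member.

How often such an estimate holds was counted on some computed cases of the class; for further cases it may hold less often.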